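`Fc1ccccc1/[C:3]([CH:7]=[CH2:9])=[CH:8]/[CH:11]=[CH:2]\[CH3:6]>>Fc1ccccc1[C:3](=[CH:7]/[CH3:9])/[CH:8]=[CH:11]\[CH:2]=[CH2:6]`

`CCOC(=O)/[C:3]([CH:7]=[CH2:9])=[CH:8]/[CH:11]=[CH:2]\[CH3:6]>>CCOC(=O)[C:3](=[CH:7]/[CH3:9])/[CH:8]=[CH:11]\[CH:2]=[CH2:6]`

The two reactions drawn here belong to one class: read from left to right, each is a [1,7]-sigmatropic hydrogen shift.

What stays the same in the 2-fluorophenyl member and the ethoxycarbonyl member is the reacting chain of seven carbon atoms, joined in the sequence C9, C7, C3, C8, C11, C2, C6. Each reactant is an open-chain triene with three alternating carbon-carbon double bonds: C7-C9, C8-C3 and C2-C11. C9 is a methylene end, and C6 is a methyl group at the other end of the chain. In both reactions H6 passes from C6 to C9: the H6-C6 bond breaks and the H6-C9 bond forms. In the same step the double bonds shift along the chain as drawn: C6-C2, C11-C8 and C3-C7 each rise to a double bond, while C2-C11, C8-C3 and C7-C9 each drop to a single bond. The one group that is changed stands on C3: a 2-fluorophenyl group in the one member, an ethoxycarbonyl group in the other. C3 takes part in neither of the two bonds to H6; it lies two bonds from C9 and four from C6. Each product is again a triene with its group on C3, now with a methyl group at C9 and a methylene end at C6.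

The numbers compared are electronic energies in the gas phase; either member's barrier starts from the reactant at its lowest located minimum; the geometries come from B3LYP-D3(BJ)/def2-SVP for both levels; two barriers that lie 1.0 kcal/mol or less apart count as too close to call. At B3LYP-D3(BJ)/def2-SVP, the 2-fluorophenyl member has a barrier of 22.0 kcal/mol and the ethoxycarbonyl member one of 20.7 kcal/mol: the two lie 1.3 kcal/mol apart, and the ethoxycarbonyl member has the lower barrier. The 2-fluorophenyl member's barrier stands at 24.2 kcal/mol and the ethoxycarbonyl member's at 22.3 kcal/mol at B3LYP-D3(BJ)/def2-TZVP: the ethoxycarbonyl member has the lower one, by 1.9 kcal/mol. Going from B3LYP-D3(BJ)/def2-SVP to B3LYP-D3(BJ)/def2-TZVP, the barrier of the 2-fluorophenyl member moves by +2.2 kcal/mol, that of the ethoxycarbonyl member by +1.6 kcal/mol; the gap between the two, counted as the ethoxycarbonyl member's barrier less the 2-fluorophenyl member's, changes from -1.3 kcal/mol to -1.9 kcal/mol, by 0.6 kcal/mol. Among 164 counted pairs that 66 reactions of the class form, 2.1 kcal/mol is the median size of a barrier's move and 0.2 kcal/mol that of a gap's; eight of ten gaps move by 0.4 kcal/mol or less; of the 102 pairs whose gap is called at B3LYP-D3(BJ)/def2-SVP, the order is kept at B3LYP-D3(BJ)/def2-TZVP by 89, turned round by none and too close to call for 13; the count holds this pair too. For a further pair of this class, the gap at B3LYP-D3(BJ)/def2-SVP carries over to B3LYP-D3(BJ)/def2-TZVP as it is, within 0.4 kcal/mol in eight cases of ten; a barrier by itself moves by 2.1 kcal/mol in the median, at least twice as far as a gap (0.2 kcal/mol); how true either level is lies outside these numbers. The gap of this pair moves by 0.6 kcal/mol, which lies beyond the 0.4 kcal/mol of eight in ten; and the order stands: the lower barrier is the ethoxycarbonyl member's at B3LYP-D3(BJ)/def2-SVP and at B3LYP-D3(BJ)/def2-TZVP.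

How often such an estimate holds was counted on some computed cases of the class; for further cases it may hold less often.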